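Let us start with the drawing and read the groups off it: `CS(=O)(=O)[C:1]([CH:2]=[CH2:8])=[CH2:5].COC(=O)OC[CH:4]=[O:3]>>COC(=O)OC[C@@H:4]1[CH2:8][CH:2]=[C:1](S(C)(=O)=O)[CH2:5][O:3]1`. On the diene, C1 carries the methylsulfonyl group and is double-bonded to the methylene end C5. C1 is also joined to C2, a carbon with one hydrogen, and C2 is double-bonded to the other methylene end, C8. On the aldehyde, C4 is double-bonded to O3, and it carries a hydrogen and a methylene group whose oxygen belongs to the methyl carbonate.

Two bonds form: C8-C4 and C5-O3. As drawn, the product has a ring of six atoms: O3, C4, C8, C2, C1 and C5. C2-C1 rises to a double bond. C8-C2 drops to a single bond. C1-C5 drops to a single bond. C4-O3 drops to a single bond.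

As drawn, from left to right, this step is a hetero-Diels-Alder reaction of a diene with a heterodienophile.

We take the saddle point and the minima on both sides as optimised at B3LYP-D3(BJ)/def2-SVP, and every other level here is a single point on those geometries. At the saddle point the reacting atoms form a ring of six atoms, and the shape is exo. How high is the barrier at that level, what does each other level give for the very same structures, and how far apart are the numbers?

Energies are given in electronic energy at B3LYP-D3(BJ)/def2-SVP in the gas phase and a barrier is counted from the separated molecules, unless something else is named. For this saddle point the calculation finds a 14.0 kcal/mol barrier in electronic energy above the separated molecules at B3LYP-D3(BJ)/def2-SVP in the gas phase. Taking the single points one functional at a time, we write down a 20.8 kcal/mol barrier in electronic energy above the separated molecules at M06-2X/def2-TZVP//B3LYP-D3(BJ)/def2-SVP in the gas phase. Next on the board goes a 20.4 kcal/mol barrier in electronic energy above the separated molecules at ωB97M-V/def2-TZVP//B3LYP-D3(BJ)/def2-SVP in the gas phase.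

Now the two ends of the step. The starting entry is a -32.5 kcal/mol reaction energy in electronic energy between the separate, relaxed molecules of the two sides at B3LYP-D3(BJ)/def2-SVP in the gas phase. The first single point gives a -31.6 kcal/mol reaction energy in electronic energy between the separate, relaxed molecules of the two sides at M06-2X/def2-TZVP//B3LYP-D3(BJ)/def2-SVP in the gas phase. The second gives a -31.7 kcal/mol reaction energy in electronic energy between the separate, relaxed molecules of the two sides at ωB97M-V/def2-TZVP//B3LYP-D3(BJ)/def2-SVP in the gas phase.

Back to the barrier, and how far each single point stands from the level of the geometry. In electronic energy in the gas phase, the change from B3LYP-D3(BJ)/def2-SVP to M06-2X/def2-TZVP//B3LYP-D3(BJ)/def2-SVP raises the barrier, counted from the separated molecules, by 6.8 kcal/mol. Turning to the other single point, in electronic energy in the gas phase, the change from B3LYP-D3(BJ)/def2-SVP to ωB97M-V/def2-TZVP//B3LYP-D3(BJ)/def2-SVP raises the barrier, counted from the separated molecules, by 6.4 kcal/mol.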